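The bonds to be made and broken stand in `CC(=O)c1ccc([N:7]([SiH3:8])[C:6](C)=[O:4])cc1>>CC(=O)c1ccc(/[N:7]=[C:6](\C)[O:4][SiH3:8])cc1`: Si8-O4 forms and Si8-N7 breaks. Reactant and product are isomers, so the silyl group changes its place of attachment: it leaves N7 and arrives at O4. N7 and O4 are both bonded to C6, so the silicon passes between two atoms that share a neighbour. In the reactant, a silyl amide, N7 carries three single bonds, to the aryl ring, to Si8 and to C6, and C6 is joined to O4 by a double bond. In the product, a silyl imidate, N7 keeps the aryl ring and is joined to C6 by a double bond, and O4 links C6 to Si8. In the same step, N7-C6 rises to a double bond and C6-O4 drops to a single bond. C6 keeps its three neighbours: the methyl group, N7 and O4. Both structures are neutral, with no formal charge on any atom. The question left is how high the barrier for this transfer stands.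

No structure was relaxed in a solvent: each number there rests on single points at the gas-phase geometries and is set against the gas phase; energies are electronic, at B3LYP-D3(BJ)/def2-SVP, the barrier counted from the minimum at the reactant end of the path; 0.5 kcal/mol or less counts as about the same. The calculation finds a barrier of 11.6 kcal/mol in the gas phase for the transfer of Si8 from N7 to O4. The conductor-like model raises the barrier by 0.2 kcal/mol in acetonitrile and raises it by 0.1 kcal/mol in toluene: both count as about the same as in the gas phase. Si8 carries its three hydrogens on both sides of the reaction, and has four neighbours at each end. SMD lowers the barrier by 0.5 kcal/mol in acetonitrile and lowers it by 0.2 kcal/mol in toluene: both count as about the same as in the gas phase. The reacting chain runs through Si8, N7, C6 and O4, with the aryl ring on N7 and the methyl group on C6. For acetonitrile SMD leaves the barrier 0.7 kcal/mol below the conductor-like model's, the larger of the two gaps between the models. The acetyl group on the aryl ring stands para to N7 and appears unchanged on both sides of the arrow. The charges are IAO charges. The labelled atoms are, as drawn, the silicon Si8, the amide nitrogen N7, the carbonyl carbon C6 and the carbonyl oxygen O4: Si8-O4 forms, Si8-N7 breaks, N7-C6 rises to a double bond and C6-O4 drops to a single bond. The labelled atoms bear about as much charge, whatever its sign, at the transition state as at the reactant end of the path. Of every 100 steps computed alike whose labelled atoms bear about as much charge, signs aside, at the transition state, acetonitrile in the conductor-like model lowers the barrier in 46, leaves it about the same in 36 and raises it in 18: this step is one of the 36 with about the same barrier; in SMD acetonitrile leaves this step's barrier about the same.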